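Question: what barrier does the step `Fc1cccc([N:8]=[N+:6]=[N-:5])c1.CS(=O)(=O)[C:3](C)=[CH2:1]>>CS(=O)(=O)[C@:3]1(C)[N:8](c2cccc(F)c2)[N:6]=[N:5][CH2:1]1` have, how long are its two forming bonds at the transition state, and where along the path does that state lie?

Seeing these structures, the forecaster thought that the alkene would be electron-poor through the methylsulfonyl group on C3. The step drawn here, read from left to right, is a 1,3-dipolar cycloaddition of an azide to an alkene. Partner A is `[N-:5]=[N+:6]=[N:8]c1cccc(F)c1`, which bears N5, N6 and N8, and partner B is `[CH2:1]=[C:3](C)S(C)(=O)=O`, which bears C1 and C3.

The answer starts from the drawing. N5 is the terminal nitrogen of the azide, N6 is the middle one, and N8 carries the fluorinated aryl ring. C1 is the methylene end of the alkene, while C3 carries the methyl group and the methylsulfonyl group. Two bonds form, N5-C1 and N8-C3, and a five-membered ring closes that holds C1, C3, N8, N6 and N5.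

The forecaster mistook N5 for the nucleophilic end, which in an azide is the substituted nitrogen, and expected N5 to attack the open, electron-depleted carbon C1. On that premise, it reasoned that the attraction between these two atoms would be strongest at that site. The forecaster pictured N5-C1 as a short contact at the transition state. N8-C3 should stay longer because of the methyl and sulfonyl groups on C3 and the aryl group on N8. The forecaster judged that the sulfonyl group would help by lowering the empty orbital of the alkene and that the two substituents on C3 would add a cost to the barrier. The forecaster concluded that the transition state would be early because both new bonds would still be distant from their final lengths and the reaction should be strongly exothermic.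

How long are the forming bonds? The optimised saddle point has N5-C1 at 1.99 Å at the transition state. The forecast of 2.02 Å for N5-C1 proved 0.03 Å too long, which counts as a hit. Across the ring from it lies N8-C3 at 2.17 Å. The forecast of 2.50 Å for N8-C3 proved 0.33 Å too long. The finished ring has N5-C1 at 1.47 Å at the product end of the path and N8-C3 at 1.45 Å.

How far have the bonds come at the saddle point? By bond order is meant the Wiberg bond order in the IAO basis, by charge the IAO charge, at B3LYP-D3(BJ)/def2-SVP. The calculation has N5-C1 with a bond order of 0.45 at the transition state and N8-C3 with a bond order of 0.32. The bonds of the azide chain and the alkene carry N8-N6 with a bond order of 1.40, N5-N6 with a bond order of 2.06 and C3-C1 with a bond order of 1.47. N5-C1 stands at 45% of its change in bond order, and N8-C3 stands at 32% of its change in bond order. On average the two forming bonds stand at 39% of their change in bond order, and the pair shows a synchronicity of 0.83 at the transition state. Along the path the bonds change in one stage. On the position of the saddle point along the path, the blind forecast that the transition state would be early holds: the saddle point is early.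

What do the frontier orbitals of the separated partners look like? Partner A has the HOMO of partner A at -6.6 eV at B3LYP-D3(BJ)/def2-SVP and the LUMO of partner A at -1.3 eV at B3LYP-D3(BJ)/def2-SVP. Partner B brings the HOMO of partner B at -7.7 eV at B3LYP-D3(BJ)/def2-SVP and the LUMO of partner B at -1.0 eV at B3LYP-D3(BJ)/def2-SVP. Across the two pairings, the gap from the HOMO of partner A to the LUMO of partner B at B3LYP-D3(BJ)/def2-SVP, 5.6 eV, is smaller than the gap from the HOMO of partner B to the LUMO of partner A at B3LYP-D3(BJ)/def2-SVP, 6.4 eV.

Now the energies. Energies are given in electronic energy at ωB97M-V/def2-TZVP//B3LYP-D3(BJ)/def2-SVP in the gas phase and a barrier is counted from the separated molecules, unless something else is named. For the saddle point itself, the electronic distortion energy of partner A at B3LYP-D3(BJ)/def2-SVP in the gas phase, 24.1 kcal/mol, is larger than that of partner B, 11.3 kcal/mol. In the energy balance, the 24.1 kcal/mol of electronic energy to distort partner A, the 11.3 kcal/mol of electronic energy to distort partner B and the electronic interaction energy of -25.3 kcal/mol between them add up to the barrier of 10.1 kcal/mol in electronic energy above the separated molecules at B3LYP-D3(BJ)/def2-SVP in the gas phase. Between the two ends of the step stands a -30.0 kcal/mol reaction energy at ωB97M-V/def2-TZVP//B3LYP-D3(BJ)/def2-SVP in the gas phase, in electronic energy, between the separate, relaxed molecules of the two sides.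

And how high is the barrier? The climb to the saddle point comes out as a barrier of 18.4 kcal/mol at ωB97M-V/def2-TZVP//B3LYP-D3(BJ)/def2-SVP in the gas phase, in electronic energy, above the separated molecules. The blind forecast of 22.0 kcal/mol for the barrier in electronic energy above the separated molecules at ωB97M-V/def2-TZVP//B3LYP-D3(BJ)/def2-SVP in the gas phase proved 3.6 kcal/mol too high.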